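In `O=[C:8]([N:1]=[N+:7]=[N-:5])[C:2]1(c2ccccc2)CCC1>>[N:5]#[N:7].O=[C:8]=[N:1][C:2]1(c2ccccc2)CCC1`, the reacting atoms carry a carbonyl oxygen on C8 and a phenyl group on C2. The step drawn here, read from left to right, is a Curtius rearrangement. The left side holds one molecule, `[N-:5]=[N+:7]=[N:1][C:8](=O)[C:2]1(c2ccccc2)CCC1`, an acyl azide. Its carbonyl carbon C8 is bonded to the oxygen, to C2 and to N1, and N1 begins a chain of three nitrogen atoms, N1, N7 and N5. As drawn, N7 bears a formal positive charge and N5 a formal negative charge. Beyond C8 and the phenyl group, C2 has two bonds within a ring. That ring is a cyclobutane, made of four carbon atoms, three of them methylene groups. The right side holds two molecules: `[N:5]#[N:7]`, which is dinitrogen, made of N5 and N7, and `O=[C:8]=[N:1][C:2]1(c2ccccc2)CCC1`, an isocyanate. In the isocyanate, N1 stands between C8 and C2, and the oxygen is the other partner of C8. One bond is new on the product side: C2-N1, between the ring carbon and the nitrogen. Two bonds are gone: C2-C8, between the ring carbon and the carbonyl carbon, and N1-N7, within the nitrogen chain. C8-N1 rises to a double bond. N7-N5, drawn double in the azide, is drawn triple in dinitrogen. Neither product carries a formal charge. By reaction energy is meant the difference between the separate, relaxed molecules of the two sides; the geometries come from B3LYP-D3(BJ)/def2-SVP and stay the same at both levels; the comparison is of electronic energies in the gas phase. At B3LYP-D3(BJ)/def2-SVP this step's reaction energy is -43.5 kcal/mol; at ωB97M-V/def2-TZVP it is -53.3 kcal/mol: a shift of -9.8 kcal/mol. For this class (224 counted steps), the median shift is -9.1 kcal/mol, with eight of ten between -9.6 kcal/mol and -8.6 kcal/mol; this step is among those counted and lies under that span. Given a further step of the class, take 9.1 kcal/mol off its reaction energy at B3LYP-D3(BJ)/def2-SVP to estimate the one at ωB97M-V/def2-TZVP; the margin is 0.5 kcal/mol, that span's farthest reach from its median; it is the shift's spread that the margin measures: how near either level comes to the true value is another matter. On this step: -43.5 kcal/mol less 9.1 kcal/mol gives -52.6 kcal/mol; the calculation at ωB97M-V/def2-TZVP has -53.3 kcal/mol, 0.7 kcal/mol away, outside the margin.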